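Which bonds change in the reaction `Cc1ccc([C:1]2=[CH:9][CH:4]=[CH:2][C@@:3]2(C)[CH:6]=O)cc1>>Cc1ccc([C:1]2=[C:3](C)[C@H:2]([CH:6]=O)[CH:4]=[CH:9]2)cc1`, and what barrier does this step have?

As drawn, from left to right, this step is a [1,5]-sigmatropic shift of an acyl group around a cyclopentadiene ring.

One bond has to be made and one has to be broken: C6-C2 forms and C6-C3 breaks. C6 is the carbon of the formyl group, with its hydrogen and its oxygen; in the reactant it is bonded to the ring atom C3, and C3 and C2 are neighbours in the ring. The five-membered ring of the reactant runs C1, C9, C4, C2, C3 and back to C1, with its two double bonds at C9-C1 and C2-C4. C3 is the one saturated ring carbon: a quaternary stereocentre that bears the methyl group and the formyl group beside its ring neighbours C1 and C2. C1 bears the para-tolyl group; C9, C4 and C2 bear one hydrogen each.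

Four ring bonds change their order as drawn. C3-C1 rises to a double bond and C4-C9 rises to a double bond. C2-C4 drops to a single bond and C9-C1 drops to a single bond. No hydrogen changes its carbon, the methyl group remains on C3, and the para-tolyl group remains on C1.

What is new in the product is a stereocentre at C2, which now bears the formyl group and its hydrogen, and a double bond from C3, bearing its methyl group, to C1, bearing the para-tolyl group; the other double bond of the ring lies at C4-C9.

B3LYP-D3(BJ)/def2-SVP, gas phase, for energies, geometries and harmonic frequencies alike; in this class one molecule passes through the saddle point, and both barriers count from the reactant at its lowest located minimum. Vibrations keep half a quantum each even at absolute zero: the zero-point energy; its change on the way to the saddle point goes into the barrier. The barrier goes from 15.3 kcal/mol in electronic energy to 14.3 kcal/mol with zero-point energy: by -1.0 kcal/mol. Four in five of 145 counted reactions of the class show a correction from -1.5 kcal/mol to -0.8 kcal/mol, median -1.0 kcal/mol. For a further reaction of the class: its electronic barrier less 1.0 kcal/mol, margin 0.5 kcal/mol: enough in at least four of five counted reactions. 15.3 kcal/mol less 1.0 kcal/mol leaves 14.3 kcal/mol; computed: 14.3 kcal/mol; the gap, 0.0 kcal/mol, lies inside the margin.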